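`C[Si](C)(C)O[C@H:6]1[C:4](C)=[C:2](C)[C:9]1=O`

The four-membered ring of the reactant holds a carbonyl carbon, C9, bonded to C2 and C6; C6 carries a hydrogen and a trimethylsilyloxy group, while C2 and C4, joined by the ring double bond, each carry a methyl group. The step as drawn is `C[Si](C)(C)O[C@H:6]1[C:4](C)=[C:2](C)[C:9]1=O>>C[Si](C)(C)O/[CH:6]=[C:4](/C)[C:2](C)=[C:9]=O`. The C9-C6 bond breaks, C9-C2 and C4-C6 each rise to a double bond, and C2-C4 drops to a single bond. As drawn, from left to right, this step is an electrocyclic ring opening of a cyclobutenone to a vinylketene.

From the structures, the forecaster reasoned that the silyloxy group on C6 should rotate outward as the ring opens (a mistake, since the drawn Z product requires it to rotate inward), and that this donor should then lower the barrier. The two methyl groups on C4 and C2 were expected to lower it further. For the overall energy, the forecaster reasoned that opening the small ring should pay, but that a ketene should be a less stable carbonyl than a ring ketone. The forecaster concluded that these effects should largely cancel. Conjugation through the silyl enol ether should then leave the opening close to thermoneutral and slightly uphill.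

Barriers are counted from the reactant at its lowest located minimum; unless something else is named they are given in electronic energy, in the gas phase, at ωB97M-V/def2-TZVP//B3LYP-D3(BJ)/def2-SVP. For the climb to the saddle point, the calculation gives a barrier in electronic energy above the reactant at its lowest located minimum at ωB97M-V/def2-TZVP//B3LYP-D3(BJ)/def2-SVP in the gas phase that comes to 40.4 kcal/mol. The blind forecast of 24.0 kcal/mol for the barrier in electronic energy above the reactant at its lowest located minimum at ωB97M-V/def2-TZVP//B3LYP-D3(BJ)/def2-SVP in the gas phase came out 16.4 kcal/mol too low.

With zero-point energy included, the step needs a barrier in electronic energy with zero-point energy above the reactant at its lowest located minimum at ωB97M-V/def2-TZVP//B3LYP-D3(BJ)/def2-SVP in the gas phase that comes to 38.5 kcal/mol. The enthalpy of activation is the heat content of the saddle point minus that of the reactant, with zero-point and thermal vibrational energy counted in. On that scale the step shows a barrier in enthalpy above the reactant at its lowest located minimum at ωB97M-V/def2-TZVP//B3LYP-D3(BJ)/def2-SVP in the gas phase that comes to 38.6 kcal/mol. Moving on to free energy, the climb stands at a barrier in free energy (harmonic, 1 atm) above the reactant at its lowest located minimum at ωB97M-V/def2-TZVP//B3LYP-D3(BJ)/def2-SVP in the gas phase that comes to 38.7 kcal/mol. Going from electronic energy to free energy (harmonic, 1 atm) at B3LYP-D3(BJ)/def2-SVP in the gas phase lowers the barrier, counted from the reactant at its lowest located minimum, by 1.7 kcal/mol. The treatment of the low modes brings a barrier in free energy (low modes after Grimme, 1 atm) above the reactant at its lowest located minimum at ωB97M-V/def2-TZVP//B3LYP-D3(BJ)/def2-SVP in the gas phase that comes to 38.5 kcal/mol. The other standard state brings a barrier in free energy (harmonic, 1 M) above the reactant at its lowest located minimum at ωB97M-V/def2-TZVP//B3LYP-D3(BJ)/def2-SVP in the gas phase that comes to 38.7 kcal/mol and, with the low modes treated as before, a barrier in free energy (low modes after Grimme, 1 M) above the reactant at its lowest located minimum at ωB97M-V/def2-TZVP//B3LYP-D3(BJ)/def2-SVP in the gas phase that comes to 38.5 kcal/mol.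

Returning to electronic energy, the count can start from the path itself, which yields a barrier in electronic energy above the minimum at the reactant end of the path at ωB97M-V/def2-TZVP//B3LYP-D3(BJ)/def2-SVP in the gas phase that comes to 40.4 kcal/mol.

The path ends with a reaction energy in electronic energy between the minima at the two ends of the path at ωB97M-V/def2-TZVP//B3LYP-D3(BJ)/def2-SVP in the gas phase that comes to 3.9 kcal/mol. The two molecules show a reaction energy in electronic energy between the separate, relaxed molecules of the two sides at ωB97M-V/def2-TZVP//B3LYP-D3(BJ)/def2-SVP in the gas phase that comes to 3.9 kcal/mol. The path also has a reaction energy in electronic energy between the minima at the two ends of the path at B3LYP-D3(BJ)/def2-SVP in the gas phase that comes to 1.2 kcal/mol. The blind forecast of 3.0 kcal/mol for the reaction energy in electronic energy between the separate, relaxed molecules of the two sides at ωB97M-V/def2-TZVP//B3LYP-D3(BJ)/def2-SVP in the gas phase came out 0.9 kcal/mol too low, which counts as a hit.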